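`C/[N:8]=[C:5](\C)[C:6](C)(N)[OH:9]`

Which bonds have to be made and broken among C5, C6, N8 and O9 can be read from the reaction as drawn, `C/[N:8]=[C:5](\C)[C:6](C)(N)[OH:9]>>C[N:8]1[C:5](C)([OH:9])[C:6]1(C)N`. The bonds that change in this step: a carbon-nitrogen bond forms, a carbon-oxygen bond forms, a carbon-oxygen bond breaks and a carbon-nitrogen double bond becomes a single bond; the members of its class, steps that start from one molecule, drawn from a public data set and recomputed here, share this pattern. Of a structure only the changing bonds, and which of them have an atom in common, decide on membership; 9 non-hydrogen atoms is the largest member's size. The reactant is a single open-chain molecule built around a double bond between C5 and N8. N8 carries a methyl group. C5 carries a second methyl group and is bonded to C6, a saturated carbon that holds a third methyl group, an amino group and the hydroxyl group whose oxygen is O9. C5 and C6 are directly bonded, so N8 and O9 stand on adjacent carbons, one on each. In the step, C6-O9 breaks and C5-O9 forms, so O9 changes carbon. C6-N8 forms and C5-N8 drops to a single bond, so N8 comes to bridge the two carbons. At the saddle point the reacting atoms form a ring of four atoms. New in the product is a three-membered ring of C5, C6 and N8, in which C5 now bears the hydroxyl group beside its methyl group and C6 bears the amino group beside its methyl group. Geometries from B3LYP-D3(BJ)/def2-SVP; on them electronic energies in the gas phase, barriers from the minimum at the reactant end of the path. -0.3 kcal/mol: by so much this step's barrier moves from B3LYP/def2-SVP, 50.7 kcal/mol, to B3LYP-D3(BJ)/def2-SVP, 50.4 kcal/mol. Over 74 steps of the class, computed alike, that change has a median of -0.4 kcal/mol; its middle eight tenths run from -1.6 kcal/mol to +0.2 kcal/mol: this step lies inside that span. A small median move, -0.4 kcal/mol: the allowance is what to mind; for a next step of this class computed alike, add the class's median to its barrier at B3LYP/def2-SVP and allow 1.2 kcal/mol either way for the barrier at B3LYP-D3(BJ)/def2-SVP: the sum lay that near in eight of ten or more of the steps counted. If nothing is added, this step's barrier at B3LYP/def2-SVP is 0.3 kcal/mol off the one at B3LYP-D3(BJ)/def2-SVP; adding the median gives 50.3 kcal/mol and leaves 0.1 kcal/mol: within the allowance. This step is itself among the 74 steps counted.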